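`C[C@@H:3]1[N:7]=[N:6][CH2:2][CH:9]=[C:8]1c1ccoc1`

Question: which bonds change between the two sides of this step, and what stands at the reacting atoms? On the left, a methyl group and one hydrogen sit on C3, a furan ring, bound through a beta carbon, sits on its neighbour C8, C2 is a methylene group, and its neighbour C9 bears one hydrogen: `C[C@@H:3]1[N:7]=[N:6][CH2:2][CH:9]=[C:8]1c1ccoc1>>C/[CH:3]=[C:8](\c1ccoc1)[CH:9]=[CH2:2].[N:7]#[N:6]`. As drawn, from left to right, this step is a retro-Diels-Alder loss of dinitrogen from a 3,6-dihydropyridazine to a diene. The reactant is one molecule with a ring of six atoms, four carbons and two adjacent nitrogens. The right side holds two molecules, the diene `[CH2:2]=[CH:9]/[C:8](=[CH:3]/C)c1ccoc1` and dinitrogen `[N:7]#[N:6]`. Two bonds break, C3-N7 and C2-N6, and they cut the nitrogen pair out of the ring. N6-N7 rises to a triple bond. C3-C8 and C9-C2 each rise to a double bond, and C8-C9 drops to a single bond. No bond joins two atoms that stood apart in the reactant. C3, a stereocentre as drawn on the left, is an alkene carbon on the right, and C2 is a methylene end of the diene. All energies are electronic energies in the gas phase; by reaction energy is meant the difference between the separate, relaxed molecules of the two sides; both levels are run on one set of geometries, from B3LYP-D3(BJ)/def2-SVP. This step's reaction energy is -33.4 kcal/mol at B3LYP/def2-SVP and -29.2 kcal/mol at B3LYP-D3(BJ)/def2-SVP; that is a shift of +4.2 kcal/mol. Among the 345 steps counted for this class, the shift has its median at +3.9 kcal/mol; +3.3 kcal/mol to +5.6 kcal/mol holds eight of ten; this step, one of those counted, lies inside that span. For a further step in this class, add 3.9 kcal/mol to its reaction energy at B3LYP/def2-SVP to estimate the one at B3LYP-D3(BJ)/def2-SVP; the margin is 1.7 kcal/mol (how far the span above reaches from its median); that margin is on the change of level alone. Applied to this step, the rule turns -33.4 kcal/mol into -29.5 kcal/mol (plus 3.9 kcal/mol); at B3LYP-D3(BJ)/def2-SVP the calculation gives -29.2 kcal/mol; the difference, 0.3 kcal/mol, is inside the margin. With the geometries unchanged, a better level, ωB97M-V/def2-TZVP, gives this step a reaction energy of -34.9 kcal/mol.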